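`C[N+:6](C)([O-:4])[C@H:5]1CC[CH2:8]1`

Four amine oxides, one reaction, one changed group on N6: what at the transition state moves along with the height of the barrier?

The cyclobutyl case lays out the whole change: `C[N+:6](C)([O-:4])[C@H:5]1CC[CH2:8]1>>C[N:6](C)[OH:4].C1C[CH:8]=[CH:5]1`. In every member the negatively charged O4 on the positively charged N6 reaches for H8 on C8. H8-O4 forms, H8-C8 breaks and C5-N6 breaks in the same step, while C8-C5 rises to a double bond. Out of this come the hydroxylamine `C[N:6](C)[OH:4]` and a molecule with a new carbon-carbon double bond. C5 is the carbon bonded to N6, and C8 is its neighbour, the one that gives up H8. The two methyl groups on N6 stay put in all four members.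

What varies is the group on N6, and that group contains both C5 and C8. The cyclobutyl member `C[N+:6](C)([O-:4])[CH:5]1CC[CH2:8]1` has its nitrogen attached to a four-membered carbon ring. C5 and C8 both belong to that ring, linked the other way round through the two remaining ring carbons, and the ring survives in `[CH:8]1=[CH:5]CC1`. The other three are open chains, with C5 a methylene group. The but-3-enyl member `C=C[CH2:8][CH2:5][N+:6](C)(C)[O-:4]` has a carbon-carbon double bond right next to C8 and gives the diene `C=C[CH:8]=[CH2:5]`. The 3-chloropropyl member `C[N+:6](C)([O-:4])[CH2:5][CH2:8]CCl` and the 3,3,3-trifluoropropyl member `C[N+:6](C)([O-:4])[CH2:5][CH2:8]C(F)(F)F` each carry halogen on the carbon attached to C8: one chlorine in the 3-chloropropyl member, three fluorines in the 3,3,3-trifluoropropyl member. They give `C=CCCl` and `C=CC(F)(F)F`. For a chemist sketching these on a pad, ring against open chain is the obvious split, and the two halogen members are the obvious pair inside it.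

How high is the climb in each? First the ground rules: what follows is electronic energy at ωB97M-V/def2-TZVP on geometries from B3LYP-D3(BJ)/def2-SVP in the gas phase wherever nothing else is named, with each barrier counted from the reactant at its lowest located minimum. The calculation lines the four up in rising order of the barrier in electronic energy above the reactant at its lowest located minimum at ωB97M-V/def2-TZVP//B3LYP-D3(BJ)/def2-SVP in the gas phase: the 3,3,3-trifluoropropyl member, 21.1 kcal/mol; the but-3-enyl member, 24.1 kcal/mol; the 3-chloropropyl member, 25.3 kcal/mol; the cyclobutyl member, 34.6 kcal/mol. The spread comes to a range of 13.5 kcal/mol between the lowest and the highest value of the barrier in electronic energy above the reactant at its lowest located minimum at ωB97M-V/def2-TZVP//B3LYP-D3(BJ)/def2-SVP in the gas phase in the series.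

The overall balance comes next: what does each reaction cost, from reactant to separate products? In rising order of the reaction energy in electronic energy between the separate, relaxed molecules of the two sides at ωB97M-V/def2-TZVP//B3LYP-D3(BJ)/def2-SVP in the gas phase: the but-3-enyl member, 3.7 kcal/mol; the 3-chloropropyl member, 8.1 kcal/mol; the 3,3,3-trifluoropropyl member, 10.2 kcal/mol; the cyclobutyl member, 15.4 kcal/mol. Does the reaction energy go along with the barrier here?

Among the four members, in four of the six pairs that differ in both, the lower barrier in electronic energy above the reactant at its lowest located minimum at ωB97M-V/def2-TZVP//B3LYP-D3(BJ)/def2-SVP in the gas phase goes with the lower reaction energy between the separate, relaxed molecules of the two sides, in the other two with the higher: the two do not go one way together.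

Now the hydrogen in transit, where a ruler can be laid on the transition state. In rising order of the length of H8-C8 at the transition state: the but-3-enyl member, 1.35 Å, and the cyclobutyl member, 1.36 Å, about the same; the 3-chloropropyl member, 1.40 Å; the 3,3,3-trifluoropropyl member, 1.45 Å. Does the H8-C8 distance go along with the barrier?

Among the four members, in four of the five pairs that differ in both, the lower barrier in electronic energy above the reactant at its lowest located minimum at ωB97M-V/def2-TZVP//B3LYP-D3(BJ)/def2-SVP in the gas phase goes with the longer H8-C8 distance at the transition state, in the other one with the shorter; in one further pair the barrier differs though that distance does not.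

The electrons come next, with a word on terms: charges are IAO charges and bond orders are Wiberg bond orders in the IAO basis, at B3LYP-D3(BJ)/def2-SVP. Where does charge sit on the two carbons that end up double-bonded? In rising order of the charge on C8 at the transition state: the 3,3,3-trifluoropropyl member, -0.40 e; the 3-chloropropyl member, -0.31 e, and the but-3-enyl member, -0.31 e, and the cyclobutyl member, -0.30 e, about the same. In rising order of the charge on C5 at the transition state: the but-3-enyl member, -0.19 e, and the 3,3,3-trifluoropropyl member, -0.18 e, and the 3-chloropropyl member, -0.18 e, about the same; the cyclobutyl member, -0.07 e.

How does the whole structure stand between reactant and products? The transition state is central in all four members. And how even is the hand-over of H8 between C8 and O4? H8-C8 and H8-O4 are about equally far along at the transition state of the but-3-enyl member, and at the transition state of the 3-chloropropyl member, H8-C8 and H8-O4 are about equally far along. H8-C8 and H8-O4 are about equally far along at the transition state of the 3,3,3-trifluoropropyl member.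

That leaves C5-N6, the bond to the departing nitrogen. C5-N6 has made 57% of its change in bond order at the transition state of the cyclobutyl member, and H8-O4, H8-C8 and C5-N6 are about equally far along at the transition state of the cyclobutyl member. C5-N6 has made 44% of its change in bond order at the transition state of the but-3-enyl member. C5-N6 has made 47% of its change in bond order at the transition state of the 3-chloropropyl member, and C5-N6 has made 40% of its change in bond order at the transition state of the 3,3,3-trifluoropropyl member. At the transition state of the 3,3,3-trifluoropropyl member, H8-C8 is further along than C5-N6. Does the share of change made by C5-N6 go along with the barrier?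

Among the four members, in every pair that differs in both, the lower barrier in electronic energy above the reactant at its lowest located minimum at ωB97M-V/def2-TZVP//B3LYP-D3(BJ)/def2-SVP in the gas phase goes with the smaller share of its change in bond order that C5-N6 has made at the transition state; in two further pairs the barrier differs though that share does not.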